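`O=C(N(c1nc(cc(C)c1)C)CC[N:1](C(C)C)C(C)C)N(C)C.C[CH2:8][Br:6]`

How high does the barrier come out when N1, carrying two isopropyl groups, has to bond to C8 of the bromoethane?

The step as drawn: `O=C(N(c1nc(cc(C)c1)C)CC[N:1](C(C)C)C(C)C)N(C)C.C[CH2:8][Br:6]>>Cc1cc(N(C(N(C)C)=O)CC[N+:1](C(C)C)(C(C)C)[CH2:8]C)nc(C)c1.[Br-:6]`. As drawn, the step is a halide displacement at carbon by a tertiary amine.

Reading the structures, one bond forms, N1-C8, and one breaks, C8-Br6. In the substrate, N1 is a neutral nitrogen with three carbon substituents: the two isopropyl groups and a two-carbon chain. That chain runs to a second nitrogen, which bears the dimethylpyridine ring and the dimethylcarbamoyl group. C8 is a methylene carbon bonded to a methyl group and to Br6. In the product, N1 carries a formal positive charge and four carbon substituents, and bromide stands apart as an anion.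

A note for later: GFN2-xTB yielded both the charges and the Wiberg bond orders.

So, what is open? What are the lengths of the two reacting bonds at the transition state, what bond orders go with them, and which partner gives electrons?

For comparison, the calculation gives C8-Br6 at 1.96 Å at the reactant end. Next to that stand N1-C8 at 2.06 Å and C8-Br6 at 2.55 Å in the transition state. On the other side of the step comes N1-C8 measuring 1.52 Å at the path's end. The saddle point carries an N1-C8 bond order of 0.34 at the transition state, beside a C8-Br6 bond order of 0.52.

Now the electrons: the substrate has given up charge at the saddle point, and the bromoethane has taken up charge at the saddle point.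

That leaves the opening question. OrbMol v2 (a neural network potential) supplied the energies and geometries. One convention for the energy: gas-phase electronic energy is meant, measured from the separated molecules, where nothing else is named. For this step, the substrate and the bromoethane face a 27.6 kcal/mol barrier. The barrier rests on a single starting conformer. The potential aims to copy ωB97M-V/def2-TZVPD.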